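How far along its path does the saddle point of this step lie, and where does that stand among the steps of its class?

Let us begin at the reactant end of the path, where every bond is still as drawn on the left of this reaction: `CC(C)O[C:10](=[O:3])[CH:4]=[C:6]=[O:5].c1csc([CH:1]=[O:9])c1>>CC(C)O[C:10]1=[CH:4][C:6](=[O:5])[O:9][C@@H:1](c2cccs2)[O:3]1`. The step drawn here, read from left to right, is a [4+2] cycloaddition of an alpha-oxoketene with a carbonyl compound to a 1,3-dioxin-4-one.

Take the two molecules one at a time. The alpha-oxoketene is `CC(C)O[C:10](=[O:3])[CH:4]=[C:6]=[O:5]`. Walk along its chain of four atoms: O3 is doubly bonded to C10, C10 is singly bonded to C4, and C4 is doubly bonded to C6. C6 carries O5 by a further double bond. C10 also bears an isopropoxy group, which makes this molecule an isopropyl ester. C4 bears one hydrogen beside its two carbon neighbours.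

The carbonyl compound is `[O:9]=[CH:1]c1cccs1`, an aldehyde. Its carbon C1 carries O9 by a double bond, and it also bears one hydrogen and a thiophene ring, joined through the ring carbon next to sulfur.

Now read across to the product, `CC(C)O[C:10]1=[CH:4][C:6](=[O:5])[O:9][C@@H:1](c2cccs2)[O:3]1`. Every atom of both molecules is still there, in one molecule. Two bonds form: O3-C1 closes at one end of the aldehyde unit, and C6-O9 closes at the other. The remaining changes can be read from the drawings, one bond at a time. O3-C10 drops to a single bond. C4-C6 drops to a single bond. C1-O9 drops to a single bond. C10-C4 rises to a double bond.

Read around the drawn product, the six-membered ring runs C10, C4, C6, O9, C1, O3 and back to C10. In the product C6 is bonded to C4, to O9 and, by a double bond, to O5. The isopropoxy group stays on C10, and C4 keeps its hydrogen. C1 keeps its hydrogen and the thiophene ring, stands between the ring oxygens O3 and O9, and is drawn with one defined configuration.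

Those are the two ends of the path. The bonds to watch between them are the two new ones, O3-C1 and C6-O9.

How far a bond has come means the share that it has made of its change in Wiberg bond order between the path's two ends; energies are electronic, at B3LYP-D3(BJ)/def2-SVP, in the gas phase, counted from the complex of the two partners. The barrier comes to 8.5 kcal/mol, the reaction energy to -8.4 kcal/mol. At the saddle point O3-C1 measures 2.11 Å (bond order 0.21) and C6-O9 measures 1.81 Å (bond order 0.41). There the two forming bonds have come 34% of their way on the mean; in its class, 91 steps computed alike, the median is 24% and eight of ten lie between 21% and 31%: this step lies over the upper end of that span. Cut in two at their median reaction energy, -23.1 kcal/mol, these steps part so: the more downhill half has its saddle points at a median of 23%, the other half at 27%: in this class the bonds have come less far at the saddle points of the more downhill steps; this step is of the less downhill half. Beside two other classes computed alike, from the most downhill on, each with its median reaction energy and the median of how far the bonds have come at its saddle points: 228 steps of the kind a 1,3-dipolar cycloaddition of a nitrone to an alkyne: -43.2 kcal/mol, 31%; this step's own class, 91 steps: -23.1 kcal/mol, 24%; 38 steps of the kind an uncatalysed transfer of two hydrogens from an alcohol to an imine: +2.2 kcal/mol, 52%. A next step of this step's class has 7 points to allow for around the class's median: eight of ten or more of its steps keep within that; less far the more downhill that next step is.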